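Groups at the reacting atoms, read straight off the drawing: `COC(=O)[c:9]1c(=O)o[cH:6][cH:3][cH:4]1.O=[N+]([O-])[CH:1]=[CH2:5]>>COC(=O)[C@:9]12C(=O)O[C@H:6]([CH:3]=[CH:4]1)[CH2:5][C@@H:1]2[N+](=O)[O-]`. As drawn, from left to right, this step is a Diels-Alder reaction of a 2-pyrone with an alkene.

The pyrone on the left is a six-membered ring of five carbons and one oxygen. C9 carries the methyl ester group, and its ring neighbour on one side is the ring carbonyl carbon. C6, at the other reacting end, carries one hydrogen and is bonded to the ring oxygen. C3 and C4, each with one hydrogen, link C6 to C9 along the ring. The alkene on the left is a two-carbon molecule: C1 carries the nitro group and one hydrogen, and C5 is a methylene end. The pairing of the reacting atoms is C9 with C1, the atom with the ester group meeting the atom with the nitro group, and C6 with C5, the atom next to the ring oxygen meeting the methylene end.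

On the product side, C9-C1 is a new bond and C6-C5 is a new bond. Two bonds form, and no bond breaks as drawn. In the pyrone ring, C9-C4 drops to a single bond, C3-C6 drops to a single bond, and C4-C3 rises to a double bond. In the alkene, C1-C5 drops to a single bond. The product is one bridged lactone. Three bridges of two atoms each join C9 to C6: the carbonyl carbon with the ring oxygen, C4 with C3, and C1 with C5. C9 now bears four carbons and no hydrogen. The drawing marks C9, C6 and C1 as stereocentres.

The geometries come from B3LYP-D3(BJ)/def2-SVP and stay the same at both levels; the energies are electronic, in the gas phase; reaction energies are differences between the separate, relaxed molecules of the two sides. This step's reaction energy is -18.0 kcal/mol at B3LYP/def2-SVP and -28.5 kcal/mol at B3LYP-D3(BJ)/def2-SVP, a shift of -10.5 kcal/mol. Among the 317 steps counted for this class, the median shift is -10.4 kcal/mol, with eight of ten between -12.2 kcal/mol and -8.8 kcal/mol; among those counted, this step lies inside that span. Given a further step of the class, the reaction energy at B3LYP-D3(BJ)/def2-SVP is estimated as the one at B3LYP/def2-SVP less 10.4 kcal/mol, usually to within 1.8 kcal/mol, as far as that span reaches from the median; the margin tells how well the one level can stand in for the other in this class, not how accurate either is. For this step the rule yields -18.0 kcal/mol less 10.4 kcal/mol, that is -28.4 kcal/mol, against -28.5 kcal/mol at B3LYP-D3(BJ)/def2-SVP; 0.1 kcal/mol apart, inside the margin.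

How often such an estimate holds was counted on some computed cases of the class; for further cases it may hold less often.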